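`CC(=O)[N-:5][N+:4](C)=[CH2:7].Cl[C:6]#[CH:2]`

Two bonds have to be made, C7-C6 and N5-C2, and you find them in this reaction: `CC(=O)[N-:5][N+:4](C)=[CH2:7].Cl[C:6]#[CH:2]>>CC(=O)[N:5]1[N:4](C)[CH2:7][C:6](Cl)=[CH:2]1`. The step drawn here, read from left to right, is a 1,3-dipolar cycloaddition of an azomethine imine to an alkyne. What do you have on the left? One molecule, `[CH2:7]=[N+:4](C)[N-:5]C(C)=O`, is the azomethine imine: N4 bears the positive charge and a methyl group and is double-bonded to the methylene carbon C7, while its neighbour N5 bears the negative charge and an acetyl group. The other, `[CH:2]#[C:6]Cl`, is chloroacetylene: C6 carries the chlorine, C2 carries a hydrogen, and a triple bond joins them. And on the right? You have one molecule, `CC(=O)[N:5]1[CH:2]=[C:6](Cl)[CH2:7][N:4]1C`, with a five-membered ring of N5, N4, C7, C6 and C2 and no formal charges. Where are the new bonds? C7-C6 joins the methylene carbon to the chlorine-bearing carbon, and N5-C2 joins the acetyl-bearing nitrogen to the hydrogen-bearing carbon. Is any bond gone altogether? None is. C7-N4 drops to a single bond, and C6-C2, triple on the left, is a double bond on the right. Both levels are run on one set of geometries, from B3LYP-D3(BJ)/def2-SVP; all energies are electronic energies in the gas phase; by reaction energy is meant the difference between the separate, relaxed molecules of the two sides. This step's reaction energy reads -67.6 kcal/mol at B3LYP-D3(BJ)/def2-SVP and -66.3 kcal/mol at ωB97M-V/def2-TZVP; that is a shift of +1.3 kcal/mol. In this class, with 137 steps counted, the shift has its median at +1.7 kcal/mol; +0.7 kcal/mol to +2.8 kcal/mol holds eight of ten; among those counted, this step lies inside that span. Given a further step of the class, the reaction energy at ωB97M-V/def2-TZVP is estimated as the one at B3LYP-D3(BJ)/def2-SVP plus 1.7 kcal/mol, with a margin of 1.1 kcal/mol (how far that span reaches from its median); it is the shift's spread that the margin measures: how near either level comes to the true value is another matter. This step by the rule: -67.6 kcal/mol plus 1.7 kcal/mol comes to -65.9 kcal/mol; at ωB97M-V/def2-TZVP the calculation gives -66.3 kcal/mol, 0.4 kcal/mol away, inside the margin.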